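The chloro member: `O=C1CC[N+:4](=[CH2:1])[N-:6]1.Cl[C:2]#[CH:3]>>O=C1CC[N:4]2[CH2:1][C:2](Cl)=[CH:3][N:6]12`. The trifluoromethyl member: `O=C1CC[N+:4](=[CH2:1])[N-:6]1.FC(F)(F)[C:2]#[CH:3]>>O=C1CC[N:4]2[CH2:1][C:2](C(F)(F)F)=[CH:3][N:6]12`.

Taken from left to right as drawn, each of the two reactions is a 1,3-dipolar cycloaddition of an azomethine imine to an alkyne.

Same in both: the azomethine imine on the left-hand side, a five-membered ring with a carbonyl group and two methylene groups in it. Its two ring nitrogens are N4 and N6. N4 carries the positive charge and a double bond to the exocyclic methylene carbon C1, and N6, bonded to the carbonyl carbon, carries the negative charge. The partner on the left-hand side is a terminal alkyne with a triple bond between C2 and C3 and a hydrogen on C3. The right-hand side is one neutral bicyclic molecule, two fused five-membered rings. Two bonds form, C1-C2 and N6-C3, and they close a new ring through N4, C1, C2, C3 and N6. No pair of bonded atoms ends up apart. C1-N4 drops to a single bond, C2-C3 is triple on the left and double on the right, and the charges on N4 and N6 are gone. The one changed group sits on C2: a chlorine atom in the chloro member, a trifluoromethyl group in the trifluoromethyl member. On both sides it stands directly on an atom whose bonds change: on the alkyne carbon C2 on the left, and on the right on the ring carbon C2, bonded to C1 and C3.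

The reaction energies compared are electronic ones, for the gas phase; reaction energies are ranked with their signs, the more negative being the lower, and not ranked at 1.0 kcal/mol or less apart; the same structures, those optimised at B3LYP-D3(BJ)/def2-SVP, are used at both levels; either member's reaction energy is a difference between the separate, relaxed molecules of the two sides: right-hand side less left-hand side.

At B3LYP-D3(BJ)/def2-SVP the chloro member shows a reaction energy of -65.8 kcal/mol, the trifluoromethyl member one of -68.7 kcal/mol; the difference comes to 2.9 kcal/mol, and the lower value belongs to the trifluoromethyl member.

The reaction energies at ωB97M-V/def2-TZVP are -64.2 kcal/mol (the chloro member) and -66.4 kcal/mol (the trifluoromethyl member), so that the trifluoromethyl member lies 2.2 kcal/mol lower.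

On paper, the trifluoromethyl member's reaction forwards and the chloro member's backwards add up to an exchange, whose energy is the trifluoromethyl member's reaction energy less the chloro member's.

On going from B3LYP-D3(BJ)/def2-SVP to ωB97M-V/def2-TZVP the reaction energy of the chloro member shifts by +1.6 kcal/mol, the one of the trifluoromethyl member by +2.3 kcal/mol; with its sign, the difference is -2.9 kcal/mol before and -2.2 kcal/mol after the change, 0.7 kcal/mol apart.

In this class, where 263 pairs of 257 reactions are counted, one reaction energy shifts by 1.8 kcal/mol and a pair's difference by 0.5 kcal/mol (median sizes); in eight pairs out of ten the difference changes by 0.9 kcal/mol at most; a lower member is named at B3LYP-D3(BJ)/def2-SVP in 197 pairs; at ωB97M-V/def2-TZVP that member stays lower in 190, gives way in none, and the call is too close in 7; this pair is one of the pairs counted for the class.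

Looking ahead to the next pair of this class, carry the difference at B3LYP-D3(BJ)/def2-SVP over unchanged; eight times out of ten the difference at ωB97M-V/def2-TZVP lies within 0.9 kcal/mol of that; of the 197 ranked pairs the ranking survives in 190; single reaction energies are shifted at least twice as much, 1.8 kcal/mol against 0.5 kcal/mol in the median; whether either level is right in itself, these counts do not say.

The rule, applied to this pair, misses by 0.7 kcal/mol, within the 0.9 kcal/mol allowed; and the trifluoromethyl member keeps the lower reaction energy from B3LYP-D3(BJ)/def2-SVP to ωB97M-V/def2-TZVP.

How often such an estimate holds was counted on some computed cases of the class; for further cases it may hold less often.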